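Start with the groups you can read off this drawing, two amino groups, a hydroxyl group and a hydroperoxy group on a chain of two carbons: `N[C:2](N)([OH:7])[CH2:4][O:9]O>>N[C:2](N)([O:9]O)[CH2:4][OH:7]`. The bonds that change in this step: two carbon-oxygen bonds form and two carbon-oxygen bonds break; the members of its class, steps that start from one molecule, drawn from two public data sets and recomputed here, share this pattern. In the steps of one class the same bonds change and the same ones share an atom; the members have at most 9 non-hydrogen atoms.

Where does each group sit? C2 carries both amino groups and the hydroxyl oxygen O7, and its fourth bond goes to the neighbouring carbon C4. C4 is a methylene carbon, and the bond that remains on it goes to O9, the inner oxygen of the hydroperoxy group. The terminal oxygen of that group carries the hydrogen. The reactant is one open-chain molecule.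

Which bonds have to change? Watch the two oxygens you have just met. O7 is lost from C2, so C2-O7 breaks, and C4-O7 forms. O9 moves the other way: C4-O9 breaks and C2-O9 forms. What shape do the reacting atoms take on the way? At the saddle point C2, O7, C4 and O9 form a ring of four atoms. And what is new in the product? C2 now bears the hydroperoxy group through O9, and C4 bears a hydroxyl group through O7.

Counted from the minimum at the reactant end of the path: electronic energies, gas phase, geometries from B3LYP-D3(BJ)/def2-SVP throughout.

At B3LYP-D3(BJ)/def2-SVP this step's barrier is 57.3 kcal/mol, at ωB97M-V/def2-TZVP 60.3 kcal/mol: a move by +3.0 kcal/mol. The class's own record, 127 steps computed alike: a median move of +3.4 kcal/mol, eight of ten from +0.9 kcal/mol to +5.3 kcal/mol: this step lies inside that span. What carries over to a next step computed alike is the barrier at B3LYP-D3(BJ)/def2-SVP plus the class's median, with an allowance of 2.5 kcal/mol, as an estimate of the barrier at ωB97M-V/def2-TZVP: it held in eight of ten or more of these steps. If nothing is added, this step's barrier at B3LYP-D3(BJ)/def2-SVP is 3.0 kcal/mol off the one at ωB97M-V/def2-TZVP; with the median added the sum reads 60.7 kcal/mol and misses by 0.4 kcal/mol: within the allowance. This step is one of the 127 steps counted.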